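`O=S(=O)(c1ccccc1)[CH:5]=[N+:2]=[N-:6].N#CC[C:9]#[CH:7]`

The diazo carbon C5 in `O=S(=O)(c1ccccc1)[CH:5]=[N+:2]=[N-:6]` carries one hydrogen and a phenylsulfonyl group, attached through sulfur, and the chain runs on from C5 through N2 to the end nitrogen N6. In the other partner, `N#CC[C:9]#[CH:7]`, C7 is the open end of the alkyne and bears one hydrogen, while C9 bears a cyanomethyl group, a methylene carbon with the cyano group on it. The step as drawn is `O=S(=O)(c1ccccc1)[CH:5]=[N+:2]=[N-:6].N#CC[C:9]#[CH:7]>>N#CC[C:9]1=[CH:7][C@@H:5](S(=O)(=O)c2ccccc2)[N:2]=[N:6]1`. As drawn, from left to right, this step is a 1,3-dipolar cycloaddition of a diazo compound to an alkyne.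

On the left, N2 has a formal plus charge and N6 a formal minus charge; the product as drawn has no formal charges. Two bonds form: C5-C7 joins the sulfonyl-bearing carbon to the alkyne carbon with the hydrogen, and N6-C9 joins the end nitrogen to the alkyne carbon with the cyanomethyl group. C5-N2 drops to a single bond. C7-C9 is a triple bond in the alkyne and a double bond in the product. The product, `N#CC[C:9]1=[CH:7][C@@H:5](S(=O)(=O)c2ccccc2)[N:2]=[N:6]1`, is a five-membered ring built from C5, C7, C9, N6 and N2, with a second double bond between N2 and N6. C5 has three neighbours in the diazo compound and four in the ring: hydrogen, sulfur, N2 and C7. These four neighbours are all different, and the drawing gives C5 one configuration. C9 now has the methylene carbon, C7 and N6 as neighbours, and N6 has two neighbours where it had one.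

All energies are electronic energies in the gas phase; both levels are run on one set of geometries, from B3LYP-D3(BJ)/def2-SVP; each reaction energy is taken between the separate, relaxed molecules of the two sides. At B3LYP-D3(BJ)/def2-SVP this step's reaction energy is -60.4 kcal/mol; at ωB97M-V/def2-TZVP it is -58.4 kcal/mol; the shift is +2.0 kcal/mol. Over 479 counted steps of this class, the shift has its median at -2.4 kcal/mol; -4.2 kcal/mol to -0.6 kcal/mol holds eight of ten; this step is among those counted and lies over that span. On a further step of the class, take 2.4 kcal/mol off its reaction energy at B3LYP-D3(BJ)/def2-SVP to estimate the one at ωB97M-V/def2-TZVP, with a margin of 1.8 kcal/mol, that span's farthest reach from its median; what the margin covers is the shift's spread among the counted steps, not the error of either level. Worked on this step, -60.4 kcal/mol less 2.4 kcal/mol makes -62.8 kcal/mol; at ωB97M-V/def2-TZVP the calculation gives -58.4 kcal/mol; 4.4 kcal/mol apart, outside the margin.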